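What the forecaster could see was the pair of drawn structures, the bonds that change, and the question asked; no energy, no length and no bond order from the calculation was before it. The reaction is `Br[C:1]([CH:6]=[CH2:2])=[CH2:9].C[C:4]([N+](=O)[O-])=[CH2:5]>>C[C@@:4]1([N+](=O)[O-])[CH2:2][CH:6]=[C:1](Br)[CH2:9][CH2:5]1`, and partner A is `[CH2:2]=[CH:6][C:1](=[CH2:9])Br`, which bears C1, C2, C6 and C9, and partner B is `[CH2:5]=[C:4](C)[N+](=O)[O-]`, which bears C4 and C5. In the drawing, C1 carries the bromine and sits between C6 and C9, while C2 is the other methylene end of the four-carbon chain. In partner B, C4 carries both the nitro group and a methyl group, and C5 is a plain methylene end. Two bonds form, C2-C4 and C9-C5, and the product is a six-membered ring.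

The forecaster reasoned that the two ends of the two-carbon alkene differ greatly. It thought that C5 would be the most electrophilic and the most open site, and that its new bond to C9 should therefore be the more developed of the two. The forecaster argued that C4, with its nitro and methyl groups, would be harder to reach, so that its bond to C2 should remain much longer. The nitro group was expected to spread out whatever partial charge gathers at C4. From this unequal pair of lengths the forecaster concluded that the saddle point should lie on the early side overall. On the energy, the forecaster pictured a nitro-bearing alkene that should react readily, and it assumed that the four-carbon partner would pay something to reach its cisoid form. The methyl group on C4 was expected to add some further cost, so that the barrier would come out moderately low.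

The geometry is taken up before the energy. The reacting atoms form a ring of six atoms at the saddle point, in the endo arrangement, and the optimised structure has a single imaginary frequency of 441i cm-1. The calculation finds C9-C5 measuring 2.09 Å at the transition state. On this contact, the forecast of 2.08 Å for C9-C5 came out 0.01 Å too short, which counts as a hit. The other new contact appears as C2-C4 measuring 2.52 Å. The forecast of 2.65 Å for C2-C4 came out 0.13 Å too long, which counts as a hit. At the far end of the path the ring shows C2-C4 measuring 1.53 Å at the product end of the path and C9-C5 measuring 1.53 Å.

How far have the bonds come at that point? A convention is needed for the answer: the bond orders are of Wiberg's kind, in the IAO basis and the charges are IAO charges, at B3LYP-D3(BJ)/def2-SVP. By that count C9-C5 has made 44% of its change in bond order at the transition state, and C2-C4 has made 22% of its change in bond order. The calculation also shows that on average the two forming bonds stand at 33% of their change in bond order. Within the four-carbon chain the analysis has C6-C1 with a bond order of 1.30 and C2-C6 with a bond order of 1.62. Regarding the position of the saddle point, the blind forecast that the transition state would be early holds: the saddle point is early.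

The movement of electrons between the two molecules has also been quantified: partner A has given up 0.13 e of charge at the transition state. Among the frontier orbitals, the gap from the HOMO of partner A to the LUMO of partner B at B3LYP-D3(BJ)/def2-SVP, 4.2 eV, is smaller than the gap from the HOMO of partner B to the LUMO of partner A at B3LYP-D3(BJ)/def2-SVP, 6.8 eV.

There remains the energy, for which the convention is this: the level is ωB97M-V/def2-TZVP//B3LYP-D3(BJ)/def2-SVP in the gas phase and the energies are given in electronic energy, unless something else is named; a barrier is counted from the separated molecules. The geometry's own level allows the climb to be taken apart, and the 16.9 kcal/mol of electronic energy to distort partner A, the 10.8 kcal/mol of electronic energy to distort partner B and the electronic interaction energy of -17.8 kcal/mol between them add up to the barrier of 9.9 kcal/mol in electronic energy above the separated molecules at B3LYP-D3(BJ)/def2-SVP in the gas phase. Across the whole step the computed change is a -50.9 kcal/mol reaction energy in electronic energy between the separate, relaxed molecules of the two sides at ωB97M-V/def2-TZVP//B3LYP-D3(BJ)/def2-SVP in the gas phase. For the climb itself the result is a barrier of 17.4 kcal/mol in electronic energy above the separated molecules at ωB97M-V/def2-TZVP//B3LYP-D3(BJ)/def2-SVP in the gas phase. Against that figure, the blind forecast of 15.0 kcal/mol for the barrier in electronic energy above the separated molecules at ωB97M-V/def2-TZVP//B3LYP-D3(BJ)/def2-SVP in the gas phase came out 2.4 kcal/mol too low.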